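`[H]/[N:6]=[C:1](/[NH:9]N)[C:5](C)(N)[CH2:4]C>>C[CH3:4].C[C@@:5]1(N)[NH:6]/[C:1]1=[N:9]\N`

Of the two carbon atoms of the ethyl group, which one bears a different charge at the transition state, the methylene carbon or the methyl carbon beside it?

As drawn, the reactant is an open chain. An amidine carbon carries an imine nitrogen, a hydrazine group and a quaternary carbon, and that quaternary carbon bears a methyl group, an amino group and an ethyl group. The products are ethane and a three-membered ring of two carbons and one nitrogen that keeps the methyl and amino groups and has a hydrazone group outside the ring. C4-H9 forms and C5-N6 forms; N9-H9 breaks and C5-C4 breaks. Ethane and the ring compound are two molecules, and where the path ends, the product molecules lie side by side in one complex.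

Reactant end of the path, transition state, product end: in that order, the named atoms' IAO charges, at B3LYP-D3(BJ)/def2-SVP, in e: H9 0.26, 0.21, 0.13; N9 -0.25, -0.30, -0.21; C1 0.22, 0.19, 0.17; N6 -0.54, -0.59, -0.47; C5 0.11, 0.22, 0.21; C4 -0.24, -0.44, -0.37.

C4 is the methylene carbon of the ethyl group, bonded in the reactant to the quaternary carbon and in ethane to the hydrogen H9. In the calculation, on the way to the transition state C4 has become more negative by 0.20 e: the largest such shift among the named atoms.

C5 is the quaternary carbon itself, the neighbour of C4, with the methyl group, the amino group and the amidine carbon C1 on it. Here among the named atoms C5 has become more positive by 0.11 e on the way to the transition state, more than any other.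

The six named atoms, H9, N9, C1, N6, C5 and C4, make up the ring of six atoms at the transition state. Over these atoms, signs left aside, there is more charge on the named atoms at the transition state than at the reactant end of the path or at the product end.

In the same order, the Wiberg orders (IAO basis, at B3LYP-D3(BJ)/def2-SVP) of the bonds that change: C4-H9 0.00, 0.50, 0.96; C5-N6 0.04, 0.09, 0.81; N9-H9 0.90, 0.38, 0.01; C5-C4 0.97, 0.27, 0.00; N9-C1 1.15, 1.39, 1.78; C1-N6 1.80, 1.55, 1.05.

C5-C4 is the bond that holds the ethyl group on the quaternary carbon, and C5-N6 is the bond of the three-membered ring that joins that carbon to the former imine nitrogen. According to the computed bond orders, among the bonds that form or break the one furthest along at the transition state is C5-C4, which breaks, at 73% of its change in bond order; the one least far along is C5-N6, which forms, at 7%.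

The methylene carbon of the ethyl group and the quaternary carbon are direct neighbours in the drawn reactant. Within the two bonds, C5-C4, the bond that has come furthest, has C4 at one end; C5-C4 and C5-N6 meet at C5.

For the departure of the ethyl group as ethane with the hydrogen H9, the calculation gives an 82.3 kcal/mol barrier in electronic energy above the minimum at the reactant end of the path at ωB97M-V/def2-TZVP//B3LYP-D3(BJ)/def2-SVP in the gas phase.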